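`[CH:3]#[N+:6][CH2-:9].Clc1cccc([C:1]#[CH:7])c1`

C3-C1 and C9-C7 are the two bonds that have to be made in `[CH:3]#[N+:6][CH2-:9].Clc1cccc([C:1]#[CH:7])c1>>Clc1cccc([C:1]2=[CH:7][CH2:9][N:6]=[CH:3]2)c1`, and no connection between two atoms is drawn as cut outright. As drawn, from left to right, this step is a 1,3-dipolar cycloaddition of a nitrile ylide to an alkyne.

Consider the two molecules in turn. The nitrile ylide `[CH:3]#[N+:6][CH2-:9]` is a chain of three heavy atoms, C3, N6 and C9, and it carries no substituent other than hydrogen at any of them. C3 bears one hydrogen and is joined to N6 by a triple bond. N6 carries a formal positive charge. C9 is a methylene end with two hydrogens and a formal negative charge, and N6 is its one heavy neighbour.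

The alkyne `[CH:7]#[C:1]c1cccc(Cl)c1` has C1 and C7 joined by a triple bond. C7 is the terminal carbon and bears one hydrogen. C1 bears the aryl ring, and that ring carries a chlorine meta to the alkyne. Of the four carbons that receive a new bond, C1 alone holds a substituent other than hydrogen and its partner atoms in the chain.

The drawing joins the two molecules in one orientation. C3, the end with one hydrogen, is bonded to the aryl-bearing C1. C9, the methylene end, is bonded to C7, the carbon with a hydrogen.

The product `Clc1cccc([C:1]2=[CH:7][CH2:9][N:6]=[CH:3]2)c1` holds a five-membered ring with one nitrogen. Going round it from C1, the atoms are C7, C9, N6 and C3, and C3 closes back onto C1. C1-C7 is drawn triple in the alkyne and double in the product, and the aryl ring stays on C1. The carbon-nitrogen triple bond of the ylide appears in the product as a double bond between N6 and C3. C9 stands in the ring as a saturated methylene carbon between C7 and N6, and the formal charges of the ylide are gone from the drawing. The drawing settles connectivity and formal charges; it is silent on the path between the two ends.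

At B3LYP-D3(BJ)/def2-SVP in the gas phase: electronic energies, counted from the complex of the two partners; a bond's progress is the share made of its change in Wiberg bond order between the path's two ends. This step's barrier is 11.9 kcal/mol and its reaction energy -86.7 kcal/mol. The saddle point has C3-C1 at 2.53 Å (bond order 0.17) and C9-C7 at 2.38 Å (bond order 0.24). At the saddle point the two forming bonds have come 20% of their way on the mean; its class, 207 steps computed alike, has a median of 19%, with eight of ten from 16% to 20%: this step lies at the upper edge of that span, within a point of its end. Up to a reaction energy of -86.8 kcal/mol, their median, these steps make up the more downhill half, with saddle points at a median of 18%; the other half at 19%: within a point of each other: in this class the two halves do not part; this step is of the less downhill half. Three classes computed alike, in the order of their median reaction energies, each with that median and with the median of how far the bonds have come at its saddle points: this step's class, 207 steps: -86.8 kcal/mol, 19%; a 1,4-shift of a hydrogen from the syn alkyl group of a carbonyl oxide to its end oxygen, 54 steps: -17.3 kcal/mol, 44%; a loss of carbon dioxide from a 4-alkylidene beta-lactone to an allene, 60 steps: -3.3 kcal/mol, 61%. On a next step of this step's class allow for 3 points to either side of the class's median: eight of ten or more of its steps lie within that.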